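In `C=C/[CH:4]=[N+:8](/C)[CH2-:1].NC(=O)[CH:5]=[CH2:9]>>C=C[C@H:4]1[N:8](C)[CH2:1][C@H:5](C(N)=O)[CH2:9]1`, the groups on the reacting atoms can be read straight off the drawing: a vinyl group sits on C4, a methyl group sits on N8, and C1 is a methylene end. On the other molecule, a carbamoyl group sits on C5, and C9 is a methylene end. The step drawn here, read from left to right, is a 1,3-dipolar cycloaddition of an azomethine ylide to an alkene. The ylide, `C=C/[CH:4]=[N+:8](\[CH2-:1])C`, is an open chain with a double bond from C4 to N8, the formal positive charge on N8 and the formal negative charge on C1. The alkene, `[CH2:9]=[CH:5]C(N)=O`, is acrylamide, and C9-C5 is its double bond. The product, `C=C[C@@H:4]1[CH2:9][C@@H:5](C(N)=O)[CH2:1][N:8]1C`, is one neutral molecule, a pyrrolidine: a five-membered ring of four carbons and one nitrogen. Two bonds form: C4-C9 joins the vinyl-bearing carbon to the methylene end of acrylamide, and C1-C5 joins the methylene end of the ylide to the carbon bearing the carbamoyl group. C4-N8 drops to a single bond. C9-C5 drops to a single bond. N8 ends up as a neutral ring nitrogen bearing the methyl group, and the drawing of the product marks C4 and C5 as stereocentres, each with one hydrogen. The geometries come from B3LYP-D3(BJ)/def2-SVP and stay the same at both levels; a reaction energy is the difference between the separate, relaxed molecules of the two sides; the comparison is of electronic energies in the gas phase. From B3LYP-D3(BJ)/def2-SVP to B3LYP-D3(BJ)/def2-TZVP this step's reaction energy goes from -60.5 kcal/mol to -53.9 kcal/mol: the reaction energy shifts by +6.6 kcal/mol. Among the 449 steps counted for this class, the median shift is +6.7 kcal/mol and eight of ten fall between +5.9 kcal/mol and +8.0 kcal/mol; among those counted, this step lies inside that span. For a further step of this class, its reaction energy at B3LYP-D3(BJ)/def2-SVP plus 6.7 kcal/mol stands for the one at B3LYP-D3(BJ)/def2-TZVP, allowing 1.3 kcal/mol, as far as that span reaches from the median; the margin tells how well the one level can stand in for the other in this class, not how accurate either is. On this step: -60.5 kcal/mol plus 6.7 kcal/mol gives -53.8 kcal/mol; the calculation at B3LYP-D3(BJ)/def2-TZVP has -53.9 kcal/mol, a gap of 0.1 kcal/mol, inside the margin. B3LYP-D3(BJ)/def2-TZVP puts this step's reaction energy too high: on the same geometries ωB97M-V/def2-TZVP gives -69.0 kcal/mol.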